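What sits at the reacting atoms here? Look at the drawing, `C[N+:3](=[CH2:7])[CH-:10]/[CH:9]=[C:4](/C1OCCO1)[CH3:6]>>C[N:3]([CH3:7])/[CH:10]=[CH:9]\[C:4](C1OCCO1)=[CH2:6]`: on the left, C6 is a methyl carbon on C4, and C4 also bears a ring substituent, while C7 is a methylene carbon on N3, and N3 also bears a methyl group.

As drawn, from left to right, this step is a [1,6] shift of hydrogen from a methyl group, cis to the dipole on the far carbon of the vinyl group, to the methylene end of a vinyl azomethine ylide, giving an N-methyl-1-aminodiene.

Now take the left side atom by atom. N3 carries the formal plus charge and a double bond to C7, and its neighbour C10 carries the formal minus charge and one hydrogen. C9 joins C10 to C4, and C4-C9 is drawn as a double bond. And the substituent? It is a ring of five atoms, two of them oxygen, attached through the carbon between those oxygens.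

What stands on the right? You have a neutral molecule, in which N3 has three single bonds: to its methyl group, to C10 and to C7, now a second methyl group. Which bonds change? H6-C7 forms and H6-C6 breaks, as H6 passes from C6 to C7. N3-C7 drops to a single bond, and so does C4-C9. C9-C10 rises to a double bond, with N3 and C4 cis across it as drawn. C6-C4 rises to a double bond too, which makes C6 a methylene end.

The two levels differ in how the energy is computed, not in the structures: the geometries are those of B3LYP-D3(BJ)/def2-SVP; electronic energies in the gas phase are used throughout; a reaction energy is the difference between the reactant and the product, each at its lowest located minimum. For this step the calculation gives a reaction energy of -18.7 kcal/mol at B3LYP-D3(BJ)/def2-SVP and of -23.1 kcal/mol at ωB97M-V/def2-TZVP, a shift of -4.4 kcal/mol. Over 127 counted steps of this class, the median shift is -4.5 kcal/mol, with eight of ten between -5.7 kcal/mol and -3.3 kcal/mol; among those counted, this step lies inside that span. On a further step of the class, take 4.5 kcal/mol off the value at B3LYP-D3(BJ)/def2-SVP, and the result estimates that step's reaction energy at ωB97M-V/def2-TZVP; 1.2 kcal/mol is the margin, that span's farthest reach from its median; the margin tells how well the one level can stand in for the other in this class, not how accurate either is. Worked on this step, -18.7 kcal/mol less 4.5 kcal/mol makes -23.2 kcal/mol; at ωB97M-V/def2-TZVP the calculation gives -23.1 kcal/mol; the difference, 0.1 kcal/mol, is inside the margin; the rule aside, 4.4 kcal/mol separates the value at B3LYP-D3(BJ)/def2-SVP from the value at ωB97M-V/def2-TZVP.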